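Exam question: for the step `CC(C)(C)[C:6]([CH:2]=[CH2:9])=[CH2:1].C[C:3]#[C:4]C#N>>CC(C)(C)[C:6]1=[CH:2][CH2:9][C:3](C)=[C:4](C#N)[CH2:1]1`, how high is the barrier at each of several levels of theory on one set of optimised geometries, and how far does each level stand from the level of the optimisation?

Two bonds have to be made, C9-C3 and C1-C4, and no pair of atoms is parted outright. C9 and C1 are the methylene ends of the diene `[CH2:9]=[CH:2][C:6](=[CH2:1])C(C)(C)C`, whose C6 carries the tert-butyl group; in the alkyne `C[C:3]#[C:4]C#N`, C3 carries a methyl group and C4 a cyano group. On the way to `C[C:3]1=[C:4](C#N)[CH2:1][C:6](C(C)(C)C)=[CH:2][CH2:9]1`, C9-C2 and C6-C1 each drop to a single bond, C3-C4 drops to a double bond and C2-C6 rises to a double bond. As drawn, from left to right, this step is a Diels-Alder reaction with an alkyne as the dienophile.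

The saddle point and the minima on both sides were optimised at B3LYP-D3(BJ)/def2-SVP, and each other level is a single point on those geometries. At the saddle point the reacting atoms form a ring. How high is the barrier at the level of the optimisation, what does each single point give, and how far does each stand from that reference?

For the energies, here the level is B3LYP-D3(BJ)/def2-SVP in the gas phase, energies are told in electronic energy and a barrier is measured from the separated molecules, save where something else is named. The optimisation's own level yields a barrier of 13.6 kcal/mol in electronic energy above the separated molecules at B3LYP-D3(BJ)/def2-SVP in the gas phase. Keeping its functional on another basis set brings a barrier of 12.4 kcal/mol in electronic energy above the separated molecules at B3LYP-D3(BJ)/6-31G(d)//B3LYP-D3(BJ)/def2-SVP in the gas phase. A second functional supplies a barrier of 13.7 kcal/mol in electronic energy above the separated molecules at PBE0-D3(BJ)/def2-TZVP//B3LYP-D3(BJ)/def2-SVP in the gas phase. A third, on one basis set, returns a barrier of 17.0 kcal/mol in electronic energy above the separated molecules at M06-2X/6-31G(d)//B3LYP-D3(BJ)/def2-SVP in the gas phase. That functional on a second basis set returns a barrier of 18.4 kcal/mol in electronic energy above the separated molecules at M06-2X/6-311+G(d,p)//B3LYP-D3(BJ)/def2-SVP in the gas phase. The final single point comes to a barrier of 18.4 kcal/mol in electronic energy above the separated molecules at ωB97X-D/def2-SVP//B3LYP-D3(BJ)/def2-SVP in the gas phase.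

What of the whole step, from the separated molecules to the ring? The optimisation's own level yields a -66.7 kcal/mol reaction energy in electronic energy between the separate, relaxed molecules of the two sides at B3LYP-D3(BJ)/def2-SVP in the gas phase. Its functional on the other basis set brings a -67.3 kcal/mol reaction energy in electronic energy between the separate, relaxed molecules of the two sides at B3LYP-D3(BJ)/6-31G(d)//B3LYP-D3(BJ)/def2-SVP in the gas phase. The second functional supplies a -71.9 kcal/mol reaction energy in electronic energy between the separate, relaxed molecules of the two sides at PBE0-D3(BJ)/def2-TZVP//B3LYP-D3(BJ)/def2-SVP in the gas phase. The third returns a -69.7 kcal/mol reaction energy in electronic energy between the separate, relaxed molecules of the two sides at M06-2X/6-31G(d)//B3LYP-D3(BJ)/def2-SVP in the gas phase on its first basis set and a -64.9 kcal/mol reaction energy in electronic energy between the separate, relaxed molecules of the two sides at M06-2X/6-311+G(d,p)//B3LYP-D3(BJ)/def2-SVP in the gas phase on its second. The final single point comes to a -73.3 kcal/mol reaction energy in electronic energy between the separate, relaxed molecules of the two sides at ωB97X-D/def2-SVP//B3LYP-D3(BJ)/def2-SVP in the gas phase.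

Now the shifts of the barrier, in the same order. For the first single point, with B3LYP-D3(BJ)/def2-SVP as the reference, B3LYP-D3(BJ)/6-31G(d)//B3LYP-D3(BJ)/def2-SVP gives a barrier, counted from the separated molecules, that is 1.2 kcal/mol lower, in electronic energy in the gas phase. For the second, with B3LYP-D3(BJ)/def2-SVP as the reference, PBE0-D3(BJ)/def2-TZVP//B3LYP-D3(BJ)/def2-SVP moves the barrier, counted from the separated molecules, by no more than 0.1 kcal/mol, in electronic energy in the gas phase: the two values count as about the same. The third and fourth come next. For the third, with B3LYP-D3(BJ)/def2-SVP as the reference, M06-2X/6-31G(d)//B3LYP-D3(BJ)/def2-SVP gives a barrier, counted from the separated molecules, that is 3.4 kcal/mol higher, in electronic energy in the gas phase. For the fourth, with B3LYP-D3(BJ)/def2-SVP as the reference, M06-2X/6-311+G(d,p)//B3LYP-D3(BJ)/def2-SVP gives a barrier, counted from the separated molecules, that is 4.8 kcal/mol higher, in electronic energy in the gas phase. For the final single point, with B3LYP-D3(BJ)/def2-SVP as the reference, ωB97X-D/def2-SVP//B3LYP-D3(BJ)/def2-SVP gives a barrier, counted from the separated molecules, that is 4.8 kcal/mol higher, in electronic energy in the gas phase.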